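Read this step from left to right: `CC[C:2]#[N+:3][CH-:4]/[CH:6]=[N:8]/C>>CC[c:2]1[n:3][cH:4][cH:6][n:8]1C`. As drawn, from left to right, this step is a ring closure of a C-imidoyl nitrile ylide to an imidazole. What sits at the reacting atoms? C2 carries an ethyl group and N8 carries a methyl group, and these are the two atoms that become bonded. C2 is also the carbon of a triple bond to N3, which bears a formal positive charge. Next along the chain, C4 is a carbon with one hydrogen and a formal negative charge, and C6 is a carbon with one hydrogen, double-bonded to N8. What is the molecule on the left, then? It is an open chain with two opposite formal charges on neighbouring atoms, neutral overall. And on the right? The product is a five-membered ring with no formal charges. Which bond is new? C2-N8 forms and closes the ring. Which bond is gone? None breaks outright. C2-N3 drops from a triple to a double bond. C4-C6 rises to a double bond. C6-N8 drops to a single bond. The formal charges on N3 and C4 are absent on the product side. Throughout this class one molecule becomes another; the geometries, the harmonic frequencies and the energies all come from one level, B3LYP-D3(BJ)/def2-SVP in the gas phase; each reaction energy is the difference between the reactant and the product, each at its lowest located minimum: what the product side has, less what the reactant side has. For this step the calculation gives a reaction energy of -58.9 kcal/mol in electronic energy and of -56.1 kcal/mol with zero-point energy: its correction is +2.8 kcal/mol. Zero-point energy is what vibrations hold even at absolute zero, and the correction is its change from the reactant side to the product side; no molecule is gained or lost here, so the correction reflects stiffer or softer vibrations, not more or fewer of them. Across all classes, over 17,607 computed steps in which one molecule becomes another (none larger than 26 non-hydrogen atoms), the median of the corrections is 0.0 kcal/mol and four in five fall between -0.9 kcal/mol and +1.9 kcal/mol; without a class to go by, the rule by the count of molecules gives the estimate: the electronic reaction energy itself, with a margin of 1.9 kcal/mol. +3.0 kcal/mol is the median correction of 77 counted steps of this one class; four in five of them lie from +2.7 kcal/mol to +3.3 kcal/mol; this step's own correction lies inside that range. The reaction energy with zero-point energy of a further step of this class is estimated as its electronic reaction energy plus 3.0 kcal/mol, the margin being 0.3 kcal/mol (how far that range reaches from its median: at least four in five of the counted steps stay within that margin); such a margin covers the correction alone and says nothing of how accurate either reaction energy is. Worked on this step, the rule by the count of molecules keeps -58.9 kcal/mol; the calculation has -56.1 kcal/mol; the two lie 2.8 kcal/mol apart, outside the count's margin of 1.9 kcal/mol. The class's rule on this step: -58.9 kcal/mol plus 3.0 kcal/mol gives -55.9 kcal/mol, which lies 0.2 kcal/mol from the computed -56.1 kcal/mol, inside the class's margin of 0.3 kcal/mol; on this step the class's rule is the closer of the two. With the geometries unchanged, a better level, ωB97M-V/def2-TZVP, gives this step an electronic reaction energy of -66.1 kcal/mol.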